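Start with what sits on the reacting atoms in `c1ccc(O[C:5]([O:3][CH2:8][CH:4]=[CH2:7])=[CH2:9])cc1`. C5 is the busy carbon: it carries a phenoxy group, the ether oxygen O3 and a double bond to the methylene end C9. O3 is tied through the methylene C8 to an allyl unit, where C4 is doubly bonded to the terminal methylene C7. Counting round, the atoms C9, C5, O3, C8, C4 and C7 make a chain whose two ends are both methylene carbons of double bonds. The product is the phenyl ester `c1ccc(O[C:5](=[O:3])[CH2:9][CH2:7][CH:4]=[CH2:8])cc1`. To get there, C9-C7 forms and O3-C8 breaks. Around them the double bonds shift: C5-O3 rises to a double bond, C8-C4 rises to a double bond, C9-C5 drops to a single bond, and C4-C7 drops to a single bond. In the transition state the reacting atoms form a ring of six atoms, a chair.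

What would one expect from the drawing alone? The forecaster reasoned that trading a carbon-carbon double bond and a carbon-oxygen single bond for a carbonyl group should release a lot of energy, and it reasoned that the transition state should therefore lie toward the reactant side. The forecaster thought the phenoxy group on C5 would support positive character at that carbon as the oxygen leaves C8. It reasoned that this should weaken the carbon-oxygen bond and should bring the barrier below that of the plain allyl vinyl ether. The forecaster argued that the same effect would make the breaking of O3-C8 run ahead of the making of C9-C7. It still expected one continuous event with no intermediate.

Now to the calculation, with two conventions up front. On energies, what follows is electronic energy at B3LYP-D3(BJ)/def2-SVP in the gas phase wherever nothing else is named, with each barrier counted from the minimum at the reactant end of the path. On bonding, by bond order is meant the Wiberg bond order in the IAO basis, by charge the IAO charge.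

The place to look at the start of the bond changes is the pair of methylene ends and the ether link: 4% into the stretch of the path in which the bonds change, the electronic energy at B3LYP-D3(BJ)/def2-SVP in the gas phase stands at 8.9 kcal/mol above the minimum at the reactant end of the path; C9-C7 is 2.75 Å long (bond order 0.05), O3-C8 is 1.49 Å long (0.85).

Next comes the top of the path. The saddle point stands at a barrier of 18.4 kcal/mol in electronic energy above the minimum at the reactant end of the path at B3LYP-D3(BJ)/def2-SVP in the gas phase. A single-point energy on the same geometry yields a barrier of 23.5 kcal/mol in electronic energy above the minimum at the reactant end of the path at ωB97M-V/def2-TZVP//B3LYP-D3(BJ)/def2-SVP in the gas phase. Regarding the height, the blind forecast of 24.0 kcal/mol for the barrier in electronic energy above the minimum at the reactant end of the path at B3LYP-D3(BJ)/def2-SVP in the gas phase lies 5.6 kcal/mol over the calculated value.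

Where along the bond changes does this top lie? The transition state comes at 36% of the stretch of the path in which the bonds change. The blind forecast that the transition state would be early holds: judged by how far the bond changes have come, the transition state is early.

Which of the two sigma bonds moves sooner? O3-C8 is half changed at 37% of the stretch of the path in which the bonds change, while C9-C7 is half changed at 54% of that stretch. Turning to the sequence: the blind forecast that O3-C8 would change before C9-C7 along the path holds: along the path O3-C8 changes before C9-C7.

Beyond the top, the thing to watch is the contact between the two carbon ends and what remains of the link from oxygen to the allyl carbon: 73% into the stretch of the path in which the bonds change, the electronic energy at B3LYP-D3(BJ)/def2-SVP in the gas phase stands at 2.3 kcal/mol above the minimum at the reactant end of the path; C9-C7 is 2.01 Å long (bond order 0.72), O3-C8 is 2.23 Å long (0.11).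

One question is left, whether the path shows any pause on the way. As for its shape, the blind forecast that the path would run in one stage holds: along the path the bonds change in one stage.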